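The forecaster saw the structures and the bonds that change, and it saw no number from the calculation. It knew neither a barrier nor a length. Whatever it said about heights and distances had to come from the drawing alone.

The reaction as drawn is `FC(F)(c1cc(NC(NC2([C:3](=O)[O-:9])CC2)=O)ccc1F)F.c1cc(F)ccc1[CH2:4][Br:8]>>O=C(Nc1ccc(c(C(F)(F)F)c1)F)NC1([C:3](=O)[O:9][CH2:4]c2ccc(cc2)F)CC1.[Br-:8]`.

As drawn, the step is an SN2 attack on an alkyl halide by a carboxylate.

What do the structures show? The substrate carries a carboxylate, with O9 on C3. C3 stands on a carbon of a cyclopropane ring, and that ring carbon also bears a urea nitrogen. The fluorobenzyl bromide has C4 between its ring and Br8. In the product, O9 is bonded to C4 and Br8 stands alone as bromide. O9-C4 forms and C4-Br8 breaks.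

How high should the barrier be? The forecaster argued that the carboxylate should be a fairly strong nucleophile and that bromide should leave well. It reasoned that the benzylic position would help too, because the ring would conjugate with C4. These factors alone should push the barrier down.

The forecaster reasoned that the substrate would pull the other way. It thought the trifluoromethyl-bearing ring would make the urea hydrogens more acidic. It thought those hydrogens would steady the carboxylate within the molecule. It judged that the nucleophile would then be less eager, and it expected a barrier raised by that effect.

How long should the changing bonds be at the saddle point? The forecaster pictured a loose transition state at this benzylic carbon. It expected C4-Br8 to be stretched beyond its length in the reactant, and it expected O9-C4 to be long.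

Now for the height of the barrier.

Both geometries and energies were obtained with a neural network potential, OrbMol v2.

The zero is the two partners' complex, with gas-phase electronic energy, save where noted.

The step has a barrier of 16.2 kcal/mol. The path was traced from a single starting conformer.

The blind forecast of 13.0 kcal/mol for the barrier proved 3.2 kcal/mol too low.

How far have the bonds changed at the transition state? GFN2-xTB supplied both the charges and the Wiberg bond orders. Here the transition state has a bond order of 0.31 for O9-C4 at the saddle next to a bond order of 0.48 for C4-Br8. At C3, which bears O9, the same structure has a bond order of 1.31 for C3-O9.

The forming bond comes next. The product has an O9-C4 distance of 1.43 Å at the path's end. The transition state shows O9-C4 measuring 2.00 Å at the saddle.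

The guess of 2.07 Å for O9-C4 ended up 0.07 Å too long.

Then the bond that breaks. The reactant has C4-Br8 at 1.98 Å in the path's first minimum. The saddle point shows C4-Br8 at 2.50 Å in the transition state.

The guess of 2.33 Å for C4-Br8 ended up 0.17 Å too short. The potential approximates ωB97M-V in def2-TZVPD.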